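`[cH:9]1[c:7]([c:5]([F:4])ccc1)-[c:6]1[c:2]([nH:8]c([n:10]1)C(F)(F)F)-[c:3]1[cH:1]cc(cc1)S(=O)(=O)C`

The molecule is built around a five-membered imidazole ring, whose adjacent carbons C2 and C6 each carry a six-membered aromatic ring through a single bond. On C2 sits a phenyl ring bearing a methylsulfonyl group para to the point of attachment, and on C6 sits a fluorophenyl ring, joined at C7. The remaining imidazole carbon holds a trifluoromethyl group, and N8 carries the ring hydrogen. `[cH:9]1[c:7]([c:5]([F:4])ccc1)-[c:6]1[c:2]([nH:8]c([n:10]1)C(F)(F)F)-[c:3]1[cH:1]cc(cc1)S(=O)(=O)C` The moving part is the bond C6-C7, which carries the fluorinated ring past the imidazole. No bond forms or breaks: this is the passage of two joined aromatic rings through one plane. Next to the axis, N10 is bare, C2 bears an aryl ring, C9 bears a hydrogen and C5 bears a fluorine. A neural network potential named OrbMol v2 produced both geometries and energies.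

The forecaster, shown only the drawing and the motion, noticed first that neither side of the turning bond was even, on the fluorinated ring or on the imidazole. It took the turning ring to start clearly twisted out of the imidazole plane, with conjugation pulling toward flatness, crowding from the neighbouring aryl ring resisting, and the pair forming a staggered propeller. In the flat form it placed H9 against the neighbouring ring and the fluorine beside N10, where the fluorine and nitrogen lone pairs repelled each other, a real but modest cost that full conjugation partly repaid. The main penalty, it judged, lay in H9 pressing on the ipso carbon C3 and its neighbour. That contact was thought to soften if the neighbouring ring turned toward perpendicular, showing its face to H9, and if the exocyclic bonds splayed outward. The remote sulfonyl and trifluoromethyl groups were given only a weak electronic role, and the hydrogen on N8 was set aside as too far away. With that relaxation the forecaster settled on a small barrier, though one above that of an unsubstituted biaryl-like turn on a five-membered ring.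

The calculation then gave its own picture, beginning with the energy. The zero is the starting minimum, in gas-phase electronic energy. The turn about the axis takes a climb of 4.7 kcal/mol to the saddle point. The barrier is that of a single initial conformer. On the barrier the forecaster offered 3.5 kcal/mol, which is 1.2 kcal/mol too low. End minus start comes to 0.0 kcal/mol, and the two count as level. The potential approximates ωB97M-V with def2-TZVPD.

The geometry of the path comes next, starting from the turning ring. In the form it leaves the twist of one ring against the other is about 55°, at the transition state 0°, in the form it reaches about 55°. For the twist at the start the forecast was 44°, about 11° too narrow. At the transition state C2 faces C9 and N10 faces C5. At the saddle point the torsion C2-C6-C7-C5 comes to 180°. The contacts at the transition state sit on either flank of the turning bond. Where C2 passes C9, C3···H9 closes to 2.39 Å in the transition structure. Where N10 passes C5, N10···F4 closes to 2.66 Å at the saddle point. The group joined through C3-C2 turns as well. The bond itself and the angle beside it complete the account. C6-C7 is 1.47 Å in the form it leaves, 1.48 Å in the transition state and 1.47 Å in the form it reaches. The angle C6-C7-C5 is 121° in the form it leaves, 123° in the transition state and 121° in the form it reaches. A second flat form, C2 beside C5, was left out.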